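Which bonds have to be made and broken in `N[C:9](=O)[OH:8].N=[CH2:4]>>[H]/N=[CH:4]\[C:9](N)=O.[OH2:8]`, what barrier does the step have in each of two kinds of calculation, and what is to be allowed for on a next step of its class?

The steps classed with this one are steps that start from two molecules, taken from a public data set and computed anew; they share one pattern of bonds with it: a carbon-carbon bond forms, a hydrogen-oxygen bond forms, a carbon-hydrogen bond breaks and a carbon-oxygen bond breaks. Membership goes by the changing bonds and by which of them share an atom, not by what else the molecules bear; the largest member has 10 non-hydrogen atoms.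

C9-C4 forms and O8-H4 forms; C4-H4 breaks and C9-O8 breaks. Carbamic acid, `N[C:9](=O)[OH:8]`, brings C9 and O8. C9 is its carbonyl carbon and bears an amino group, a doubly bonded oxygen and the hydroxyl oxygen O8, and O8 bears one hydrogen of its own. Methanimine, `N=[CH2:4]`, brings C4 and H4. C4 is doubly bonded to a nitrogen that bears one hydrogen, and C4 also bears two hydrogens, H4 and a second one. At the saddle point, C9, O8, H4 and C4 form a ring of four atoms. The product `[H]/N=[CH:4]\[C:9](N)=O` has C9-C4 as its new bond: C9 now bears C4, the amino group and the doubly bonded oxygen, and C4 bears C9, the nitrogen and one hydrogen. The second product is water, `[OH2:8]`, where O8-H4 is the new bond.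

Counted from the separated molecules: electronic energies, gas phase, geometries from B3LYP-D3(BJ)/def2-SVP throughout. This step's barrier reads 82.8 kcal/mol at M06-2X/def2-TZVP and 81.5 kcal/mol at ωB97M-V/def2-TZVP, a move by -1.3 kcal/mol. Over 72 steps of the class, computed alike, that change has a median of -0.8 kcal/mol; its middle eight tenths run from -1.4 kcal/mol to -0.3 kcal/mol: this step lies inside that span. An estimate for a next step of the class computed alike: its barrier at M06-2X/def2-TZVP and the class's median on top, 0.6 kcal/mol either way, for the barrier at ωB97M-V/def2-TZVP; eight of ten or more of the counted steps bear that out. Left as it stands, this step's 82.8 kcal/mol at M06-2X/def2-TZVP lies 1.3 kcal/mol from its barrier at ωB97M-V/def2-TZVP; once the median is added the distance is 0.5 kcal/mol (the sum: 82.0 kcal/mol): within the allowance. This step belongs to the 72 steps counted.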